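The structures of `C[C:9](=O)[O:4]/[CH:2]=[CH:3]\[CH:7]=[N:8]\c1cccc(C#N)c1>>C[C:9](=O)[N:8](c1cccc(C#N)c1)/[CH:7]=[CH:3]\[CH:2]=[O:4]` carry an acetyl group on O4 and a cyanophenyl ring on N8. As drawn, from left to right, this step is a 1,5-shift of an acyl group from oxygen to nitrogen.

What is the reactant? It is an open chain that runs O4, C2, C3, C7, N8, so three carbons link the oxygen to the nitrogen. C9 bears a methyl group and a carbonyl oxygen and is singly bonded to O4, which makes O4 the ester oxygen of an acetate. C2 bears O4 and one hydrogen, and it is doubly bonded to C3, which bears one hydrogen. O4 and C7 stand cis across that double bond as drawn. C7 bears one hydrogen and is the imine carbon, doubly bonded to N8. On N8 sits the benzene ring, with its cyano group meta to N8. The molecule has no formal charges.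

What changes at the acyl carbon? The N8-C9 bond forms and the O4-C9 bond breaks. C9 keeps its methyl group and its carbonyl oxygen.

What changes along the chain? Four bonds change order here, and none of them forms or breaks. The C7-C3 bond rises to a double bond, and the C2-O4 bond rises to a double bond. The N8-C7 bond drops to a single bond, and the C3-C2 bond drops to a single bond. The benzene ring and the cyano group stand outside these changes.

What is new in the product? N8 is now an amide nitrogen that bears the acetyl group, the cyanophenyl ring and C7. C2 is now an aldehyde carbon, with O4 as its carbonyl oxygen. N8 and C2 stand cis across the new double bond between C7 and C3.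

Counted from the reactant at its lowest located minimum; in this class one molecule passes through the saddle point; all at B3LYP-D3(BJ)/def2-SVP, geometries and harmonic frequencies too, as an ideal gas at 298.15 K and 1 atm. A Gibbs free energy of activation adds to the electronic barrier the changes in zero-point energy, thermal enthalpy and, times minus the temperature, entropy. The barrier goes from 13.6 kcal/mol in electronic energy to 15.7 kcal/mol in free energy: by +2.1 kcal/mol. One molecule keeps its translation and nearly all its rotation: the entropy term alone comes to +3.1 kcal/mol. Over 96 counted reactions of the class: a median of +2.0 kcal/mol, +1.2 kcal/mol to +2.5 kcal/mol for four in five; here it lies inside that range. Among these reactions a correction of +2.0 kcal/mol brought the electronic barrier to the one in free energy, within a margin of 0.8 kcal/mol, in at least four cases in five. Here: 15.6 kcal/mol by the sum, 15.7 kcal/mol by the calculation: 0.1 kcal/mol apart, inside the margin.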